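In `C[c:1]1[n:2][cH:3][cH:9][n:11][n:8]1` the ring carbon C1 carries a methyl group and lies between N2 and N8, while C9 carries a hydrogen and lies between C3 and N11. In `C[Se][CH:6]=[CH2:5]` the selenium with its methyl group sits on C6, and C5 is a methylene end. The reaction as drawn is `C[c:1]1[n:2][cH:3][cH:9][n:11][n:8]1.C[Se][CH:6]=[CH2:5]>>C[Se][C@@H:6]1[C@:1]2(C)[N:2]=[CH:3][C@@H:9]([N:11]=[N:8]2)[CH2:5]1`.

As drawn, from left to right, this step is a Diels-Alder reaction of an azine with an alkene.

C1-C6 and C9-C5 form as new bonds, C6-C5 drops to a single bond, and N8-N11 and N2-C3 rise to double bonds.

The forecaster reasoned that the ring with its three nitrogens would be poor in electrons and that the selenium lone pair would feed the alkene. It judged selenium a weak donor, so the alkene should be only moderately activated. The forecaster thought that the methyl group on C1 would raise the climb slightly. The forecaster argued that two sigma bonds would replace two pi bonds and that the ring would give up some stabilisation. It concluded that the step should be clearly downhill.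

Barriers are counted from the separated molecules; unless something else is named they are given in electronic energy, in the gas phase, at ωB97M-V/def2-TZVP//B3LYP-D3(BJ)/def2-SVP. The calculation gives a 22.8 kcal/mol barrier in electronic energy above the separated molecules at ωB97M-V/def2-TZVP//B3LYP-D3(BJ)/def2-SVP in the gas phase. The blind forecast of 24.0 kcal/mol for the barrier in electronic energy above the separated molecules at ωB97M-V/def2-TZVP//B3LYP-D3(BJ)/def2-SVP in the gas phase was 1.2 kcal/mol too high, which counts as a hit.

The first correction to the bare value leads to a 24.3 kcal/mol barrier in electronic energy with zero-point energy above the separated molecules at ωB97M-V/def2-TZVP//B3LYP-D3(BJ)/def2-SVP in the gas phase. Then comes a 23.5 kcal/mol barrier in enthalpy above the separated molecules at ωB97M-V/def2-TZVP//B3LYP-D3(BJ)/def2-SVP in the gas phase. Beyond that stands a 37.8 kcal/mol barrier in free energy (harmonic, 1 atm) above the separated molecules at ωB97M-V/def2-TZVP//B3LYP-D3(BJ)/def2-SVP in the gas phase. The treatment of low modes turns this into a 38.3 kcal/mol barrier in free energy (low modes after Grimme, 1 atm) above the separated molecules at ωB97M-V/def2-TZVP//B3LYP-D3(BJ)/def2-SVP in the gas phase.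

The standard state of a free energy is the reference concentration at which each species is counted, for dissolved species a fixed molarity in place of a fixed gas pressure. On that reference the climb comes out as a 35.9 kcal/mol barrier in free energy (harmonic, 1 M) above the separated molecules at ωB97M-V/def2-TZVP//B3LYP-D3(BJ)/def2-SVP in the gas phase. The matching value with treated low modes is a 36.4 kcal/mol barrier in free energy (low modes after Grimme, 1 M) above the separated molecules at ωB97M-V/def2-TZVP//B3LYP-D3(BJ)/def2-SVP in the gas phase.

Turning to the level of theory, the barrier in electronic energy above the separated molecules in the gas phase, always with the saddle point and the minima on both sides as optimised at B3LYP-D3(BJ)/def2-SVP, comes to 17.5 kcal/mol at B3LYP-D3(BJ)/def2-SVP, 28.4 kcal/mol at B3LYP/6-31G(d), 17.6 kcal/mol at PBE0-D3(BJ)/def2-TZVP, 21.3 kcal/mol at ωB97X-D/def2-SVP and 22.8 kcal/mol at ωB97M-V/def2-TZVP. In a first comparison, in electronic energy in the gas phase, the change from B3LYP-D3(BJ)/def2-SVP to B3LYP/6-31G(d)//B3LYP-D3(BJ)/def2-SVP raises the barrier, counted from the separated molecules, by 10.9 kcal/mol. In a second comparison, in electronic energy in the gas phase, the change from B3LYP-D3(BJ)/def2-SVP to PBE0-D3(BJ)/def2-TZVP//B3LYP-D3(BJ)/def2-SVP moves the barrier, counted from the separated molecules, by 0.1 kcal/mol, which counts as about the same. A third comparison closes the set: in electronic energy in the gas phase, the change from B3LYP-D3(BJ)/def2-SVP to ωB97X-D/def2-SVP//B3LYP-D3(BJ)/def2-SVP raises the barrier, counted from the separated molecules, by 3.8 kcal/mol.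

The path ends with a -6.4 kcal/mol reaction energy in electronic energy between the minima at the two ends of the path at B3LYP-D3(BJ)/def2-SVP in the gas phase. Its ends also show a -12.4 kcal/mol reaction energy in electronic energy between the minima at the two ends of the path at ωB97M-V/def2-TZVP//B3LYP-D3(BJ)/def2-SVP in the gas phase. The two sides stand apart by a -17.3 kcal/mol reaction energy in electronic energy between the separate, relaxed molecules of the two sides at ωB97M-V/def2-TZVP//B3LYP-D3(BJ)/def2-SVP in the gas phase. The blind forecast of -20.0 kcal/mol for the reaction energy in electronic energy between the separate, relaxed molecules of the two sides at ωB97M-V/def2-TZVP//B3LYP-D3(BJ)/def2-SVP in the gas phase was 2.7 kcal/mol too low.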